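We start from the bonds, with the drawing on the board: `C/[CH:6]=[CH:8]/[N-:5][N+:4]#[C:9]c1ccc(Br)cc1>>C[C@H:6]1[CH:8]=[N:5][N:4]=[C:9]1c1ccc(Br)cc1`. One bond has to be made, C9-C6, between the carbon that carries the bromophenyl group and the carbon that carries the methyl group. We draw no bond breaking outright. C8-C6 drops to a single bond, N5-C8 rises to a double bond, and the triple bond C9-N4 of the left-hand drawing is a double bond on the right. The formal charges on N4 and N5 are gone from the right-hand drawing, and the open chain has become a five-membered ring.

The step drawn here, read from left to right, is a 1,5-electrocyclisation of an N-vinyl nitrile imine.

We have the saddle point and the minima on both sides as optimised at B3LYP-D3(BJ)/def2-SVP, and every other level we write up today is a single point on those structures. Two things are open. How high is the saddle point above the open chain? And how much energy separates the open chain from the ring?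

Unless something else is named, an energy here is an electronic energy at B3LYP-D3(BJ)/def2-SVP in the gas phase and a barrier is counted from the reactant at its lowest located minimum. For the climb to the saddle point, the calculation gives a barrier of 17.1 kcal/mol in electronic energy above the reactant at its lowest located minimum at B3LYP-D3(BJ)/def2-SVP in the gas phase. For the whole step we write down a reaction energy that comes to -36.6 kcal/mol in electronic energy between the reactant and the product, each at its lowest located minimum at B3LYP-D3(BJ)/def2-SVP in the gas phase.

Now we leave the structures where they are and ask how far these two numbers differ from level to level. We take a change of basis set to begin with, and that brings us to B3LYP-D3(BJ)/def2-TZVP. Here the saddle point stands at a barrier of 15.7 kcal/mol in electronic energy above the reactant at its lowest located minimum at B3LYP-D3(BJ)/def2-TZVP//B3LYP-D3(BJ)/def2-SVP in the gas phase. The whole step carries a reaction energy that comes to -37.3 kcal/mol in electronic energy between the reactant and the product, each at its lowest located minimum at B3LYP-D3(BJ)/def2-TZVP//B3LYP-D3(BJ)/def2-SVP in the gas phase. Set against B3LYP-D3(BJ)/def2-SVP, B3LYP-D3(BJ)/def2-TZVP//B3LYP-D3(BJ)/def2-SVP lowers the barrier, counted from the reactant at its lowest located minimum, by 1.4 kcal/mol; both barriers are in electronic energy in the gas phase.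

Next on the board comes M06-2X/6-31G(d), with another functional and another basis set at once. What does it say of the saddle point? On these structures we read a barrier of 16.5 kcal/mol in electronic energy above the reactant at its lowest located minimum at M06-2X/6-31G(d)//B3LYP-D3(BJ)/def2-SVP in the gas phase. For the ring we note a reaction energy that comes to -46.9 kcal/mol in electronic energy between the reactant and the product, each at its lowest located minimum at M06-2X/6-31G(d)//B3LYP-D3(BJ)/def2-SVP in the gas phase. Set against B3LYP-D3(BJ)/def2-SVP, M06-2X/6-31G(d)//B3LYP-D3(BJ)/def2-SVP moves the barrier, counted from the reactant at its lowest located minimum, by 0.6 kcal/mol: the two values count as about the same; both barriers are in electronic energy in the gas phase.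

The same two questions go to ωB97X-D/def2-TZVP. The saddle point now has a barrier of 15.4 kcal/mol in electronic energy above the reactant at its lowest located minimum at ωB97X-D/def2-TZVP//B3LYP-D3(BJ)/def2-SVP in the gas phase. The step from chain to ring has a reaction energy that comes to -45.6 kcal/mol in electronic energy between the reactant and the product, each at its lowest located minimum at ωB97X-D/def2-TZVP//B3LYP-D3(BJ)/def2-SVP in the gas phase. Set against B3LYP-D3(BJ)/def2-SVP, ωB97X-D/def2-TZVP//B3LYP-D3(BJ)/def2-SVP lowers the barrier, counted from the reactant at its lowest located minimum, by 1.7 kcal/mol; both barriers are in electronic energy in the gas phase.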